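`C1c2cc(sc2CCN1C(=O)OCC)Cc1c([c:8]c(OC[CH:6]=[CH2:9])c([C@H]2[C@@H]([C@H]([C@H](F)[C@H](O2)CO)O)O)c1)C`

How high is the barrier that separates the aryl radical carbon C8 from the allyl group on the oxygen next to it?

The step as drawn is `C1c2cc(sc2CCN1C(=O)OCC)Cc1c([c:8]c(OC[CH:6]=[CH2:9])c([C@H]2[C@@H]([C@H]([C@H](F)[C@H](O2)CO)O)O)c1)C>>[C@H]1([C@@H](F)[C@H](O)[C@H]([C@H](c2cc(c(C)[c:8]3[C@H:6](COc23)[CH2:9])Cc2cc3c(s2)CCN(C3)C(OCC)=O)O1)O)CO`.

The step is an attack of an aryl radical on an allyl group that closes a five-membered ring.

Which bonds change? One bond forms, C6-C8. C9-C6 is the double bond of the allyl group in the reactant, and in the product it becomes a single bond. C9 is then the radical carbon, a methylene end hanging from C6.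

What surrounds the reacting atoms? C8 is the bare ring carbon, and it lies between the ring carbon that carries the allyl oxygen and the ring carbon that carries the methyl group. C6 is the inner alkene carbon, bonded to the methylene group on the oxygen, and C9 is the terminal alkene carbon. The tether therefore holds C6 close to the radical carbon, and the ring that closes contains the oxygen.

What does the saddle point look like? How far apart are the two carbons that must bond, and has the double bond stretched? The optimised structure has C6-C8 measuring 2.33 Å at the transition state, alongside C9-C6 measuring 1.34 Å in the transition state.

The two bonds need their reference values beside these. The double bond shows C9-C6 at 1.32 Å at the path's reactant end. The new ring bond shows C6-C8 of length 1.52 Å at the end of the path, next to C9-C6 measuring 1.48 Å at the path's product end.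

How high is the barrier, and where does the step finish? For the energies, gas-phase free energy (low modes after Grimme, 298 K, 1 atm) is meant, counted from the starting minimum. OrbMol v2 (a neural network potential) produced the energies and geometries. The calculation finds a barrier of 2.6 kcal/mol. The ring closure comes out with a -33.6 kcal/mol reaction energy, from the first minimum to the last. The path began from a single starting conformer. The potential imitates ωB97M-V with def2-TZVPD.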